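On seeing `Clc1cccc(/[N:5]=[CH:6]/[CH:4]=[N+:3]=[N-:2])c1>>Clc1cccc(-[n:5]2[n:2][n:3][cH:4][cH:6]2)c1` the forecaster thought of the imine nitrogen N5 using its lone pair to attack the terminal diazo nitrogen N2. The step drawn here, read from left to right, is a ring closure of an alpha-diazoimine to a 1,2,3-triazole. In the reactant, N5 carries the meta-chlorophenyl group and stands in a double bond to C6. C6 is joined by a single bond to C4, and C4 bears the diazo unit, with the formal positive charge on N3 and the formal negative charge on N2. One bond is drawn as forming, N5-N2, between the two ends of this chain. The product is a five-membered ring of three nitrogen atoms and two carbon atoms, and the chlorophenyl group stays on one of the ring nitrogens. Each hydrogen of the chain stays on its carbon, one on C6 and one on C4. The chlorine on the aryl ring takes no part in the bonds that change.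

The forecaster reasoned that N2 would be electrophilic and that N5 would be nucleophilic. It reasoned that the conjugated chain would already be planar. It reasoned that the aryl group trans to C4 would leave the lone pair of N5 aimed at N2 once the C6-C4 bond turned s-cis. The forecaster expected no inversion or isomerization on the path, only rotation and approach. It thought that the growing ring would gain stabilization that should be felt increasingly as closure went on. The forecaster judged that the meta chlorine would reduce the nucleophilicity of N5 slightly and raise the barrier a little. It assumed that the hydrogen on C4 would leave the diazo group reactive. The forecaster concluded that the closure should be easy. The forecaster pictured a transition state with N5 and N2 still well separated. It expected the ring to be nearly planar by then and the bond alternation to be partly equalized. The forecaster concluded that this saddle point would lie in the middle of the path.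

The calculation links the two ends of the path through a saddle point with a single imaginary frequency of 162i cm-1. The height of that saddle point is the next question. For the energies, the level is ωB97M-V/def2-TZVP//B3LYP-D3(BJ)/def2-SVP in the gas phase and the energies are given in electronic energy, unless something else is named; a barrier is counted from the minimum at the reactant end of the path. On the geometries optimised at B3LYP-D3(BJ)/def2-SVP, the saddle point's and those of the minima on both sides, the barrier in electronic energy above the minimum at the reactant end of the path in the gas phase comes to 7.5 kcal/mol at B3LYP-D3(BJ)/def2-SVP, 11.4 kcal/mol at M06-2X/6-311+G(d,p), 9.9 kcal/mol at ωB97X-D/6-311+G(d,p), 10.6 kcal/mol at ωB97X-D/def2-TZVP and 9.8 kcal/mol at ωB97M-V/def2-TZVP. The blind forecast of 14.0 kcal/mol for the barrier in electronic energy above the minimum at the reactant end of the path at ωB97M-V/def2-TZVP//B3LYP-D3(BJ)/def2-SVP in the gas phase lies 4.2 kcal/mol over the calculated value. The step as a whole carries a reaction energy of -22.1 kcal/mol in electronic energy between the minima at the two ends of the path at ωB97M-V/def2-TZVP//B3LYP-D3(BJ)/def2-SVP in the gas phase.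

Attention now goes to the geometry of the closing ring, starting from the bond that is drawn as forming. The optimised structures have an N5-N2 distance of 1.35 Å at the product end of the path and an N5-N2 distance of 2.26 Å at the transition state. The forecast of 2.10 Å for N5-N2 is 0.16 Å shorter than the calculated value.

The next question concerns the bonds of the chain. The bond orders are of Wiberg's kind, in the IAO basis and the charges are IAO charges, at B3LYP-D3(BJ)/def2-SVP. Along the path the bonds change in one stage. Within the chain the calculation has a C6-C4 bond order of 1.25 at the transition state, an N5-C6 bond order of 1.63 and an N3-N2 bond order of 2.23. The closing bond itself has an N5-N2 bond order of 0.32. N5-N2 has made 22% of its change in bond order. The blind forecast that the transition state would be central does not hold: the saddle point is early.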